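Begin at the reactant end and trust only what is drawn: `FC(F)(F)[c:9]1[n:6][n:3][n:5](Cc2ccccc2)[n:7]1`. Count the ring: C9, N6, N3, N5 and N7, five atoms, four of them nitrogen. The trifluoromethyl group stands on C9. The benzyl group stands on N5, joined through its methylene carbon. C9 has N6 and N7 as ring neighbours, N5 has N3 and N7, and N3 sits between N5 and N6. Now the step as a whole: `FC(F)(F)[c:9]1[n:6][n:3][n:5](Cc2ccccc2)[n:7]1>>FC(F)(F)[C:9]#[N+:7][N-:5]Cc1ccccc1.[N:6]#[N:3]`. The step drawn here, read from left to right, is a loss of dinitrogen from a 2,5-disubstituted tetrazole to a nitrile imine.

Compare the two sides atom by atom. The ring is gone. N3 and N6 have left as one molecule, joined by a triple bond in the drawing. C9-N6 breaks. N5-N3 breaks. Those are the two ring bonds that are lost, and the chain that remains runs from C9 through N7 to N5. As drawn, C9 and N7 share a triple bond, N7 bears a positive formal charge and N5 a negative one. The trifluoromethyl and benzyl groups are carried across as they stand.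

The drawing says what must happen. It is silent on how high the path climbs and on the sequence of events, and those claims need numbers whose terms are fixed beforehand. Unless something else is named, an energy here is an electronic energy at B3LYP-D3(BJ)/def2-SVP in the gas phase, and a barrier is counted from the minimum at the reactant end of the path. The bond orders are of Wiberg's kind, in the IAO basis and the charges are IAO charges.

What do C9-N6 and N5-N3 measure at a point near the start of the stretch? At 2% of the stretch of the path in which the bonds change the electronic energy at B3LYP-D3(BJ)/def2-SVP in the gas phase is 10.6 kcal/mol above the minimum at the reactant end of the path, with C9-N6 at 1.36 Å (bond order 1.31), N5-N3 at 1.44 Å (1.18).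

Where does the transition state lie? The transition state comes at 63% of the stretch of the path in which the bonds change, and judged by how far the bond changes have come, the transition state is late.

How high does the energy stand there? In the calculation the climb comes out as a barrier in electronic energy above the minimum at the reactant end of the path at B3LYP-D3(BJ)/def2-SVP in the gas phase that comes to 44.8 kcal/mol. Right beside it stands a barrier in electronic energy above the minimum at the reactant end of the path at ωB97M-V/def2-TZVP//B3LYP-D3(BJ)/def2-SVP in the gas phase that comes to 52.4 kcal/mol.

Do C9-N6 and N5-N3 change together, or one after the other? Along the path C9-N6 lags behind N5-N3.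

At what place does each of the two pass its midway mark? N5-N3 is half changed at 29% of the stretch of the path in which the bonds change, and C9-N6 is half changed at 56% of that stretch.

And at the transition state itself, what do C9-N6 and N5-N3 measure? At 63% of the stretch of the path in which the bonds change the electronic energy at B3LYP-D3(BJ)/def2-SVP in the gas phase is 44.8 kcal/mol above the minimum at the reactant end of the path, with C9-N6 at 1.80 Å (bond order 0.52), N5-N3 at 2.24 Å (0.28).

The point at 63% of that stretch is not the path's end: its energy stands 22.7 kcal/mol above the minimum at the product end of the path. The calculation gives a reaction energy in electronic energy between the minima at the two ends of the path at B3LYP-D3(BJ)/def2-SVP in the gas phase that comes to 22.1 kcal/mol.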